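In `C/[N:7]=[C:5](\C)[CH-:8][N+:6]#[C:1]c1cccc([N+](=O)[O-])c1>>C[n:7]1[c:5](C)[cH:8][n:6][c:1]1-c1cccc([N+](=O)[O-])c1`, C1-N7 has to be made, and C8-C5, C1-N6 and C5-N7 each change their order while their atoms stay bonded. As drawn, from left to right, this step is a ring closure of a C-imidoyl nitrile ylide to an imidazole.

The reacting atoms of the reactant form an open chain: N7, C5, C8, N6, C1. N7 carries a methyl group and is joined to C5 by a double bond. C5 carries a second methyl group and is joined to C8 by a single bond. C8 holds one hydrogen and a formal negative charge. N6, bonded to C8, holds a formal positive charge, and a triple bond runs from N6 to C1. C1 carries the aryl group, a phenyl ring with a nitro group meta to the point of attachment. The nitro group has formal charges of its own, and none of its atoms takes part in the bonds that change. N7 and C1 stand at the two ends of the chain and are unbonded in the reactant.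

C1-N7 forms between these two ends and closes the ring, and no bond breaks outright. The product is an imidazole, with a five-membered ring, and it is an isomer of the reactant. As drawn, C8-C5 gains double-bond character, C5-N7 drops to a single bond, and C1-N6 has become a ring bond in place of the triple bond. The formal charges on C8 and N6 are gone. N7 now bears its methyl group and two ring bonds, and C1 bears the aryl group and two ring bonds to nitrogen. C5 keeps its methyl group and C8 its hydrogen.

On geometries from B3LYP-D3(BJ)/def2-SVP throughout: electronic energies in the gas phase, with barriers from the reactant at its lowest located minimum. This step's barrier reads 1.5 kcal/mol at M06-2X/def2-TZVP and 2.6 kcal/mol at ωB97M-V/def2-TZVP, a move by +1.1 kcal/mol. Of its class 40 steps are computed alike: for them that move has a median of -1.4 kcal/mol, and eight of ten lie between -1.9 kcal/mol and +1.0 kcal/mol: this step lies over the upper end of that span. A next step of this class computed alike: its barrier at M06-2X/def2-TZVP plus the class's median, give or take 2.4 kcal/mol, is what to expect at ωB97M-V/def2-TZVP: it held in eight of ten or more of these steps. This step's own sum, 0.1 kcal/mol, misses its barrier at ωB97M-V/def2-TZVP by 2.5 kcal/mol: more than the allowance; with nothing added the two barriers lie 1.1 kcal/mol apart; this step is one of the 40 steps counted.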